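Here is today's reaction: `O=[S:3]1(=O)[CH2:4][CH:2]=[CH:1][C@@H:5]1C1CC1>>O=[S:3]=O.C1CC1/[CH:5]=[CH:1]/[CH:2]=[CH2:4]`. Which bonds have to be made and broken? Two bonds break, C4-S3 and C5-S3, and S3 departs with its two oxygens as `O=S=O`. No bond forms between atoms that are unbonded as drawn: the other changes lie in the carbon skeleton. C4-C2 rises to a double bond, C1-C5 rises to a double bond, and C2-C1 drops to a single bond.

Now read the starting ring. The molecule `O=[S:3]1(=O)[CH2:4][CH:2]=[CH:1][C@@H:5]1C1CC1` has a five-membered ring of S3, C4, C2, C1 and C5. What sits on each atom? C4 is a methylene group bonded to S3 and C2. C2 and C1 are the two carbons of the ring's double bond. C5 carries one hydrogen and the cyclopropyl group, and it is joined to C1 and S3. S3 bears two doubly bonded oxygens.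

What do you get when you take S3 out? The four carbons C4, C2, C1 and C5 remain as an open chain. Where do the double bonds go? Draw it and you arrive at the diene `[CH2:4]=[CH:2]/[CH:1]=[CH:5]/C1CC1`, with double bonds at C4-C2 and C1-C5 and a single bond at C2-C1. C4 is now the terminal methylene group of the diene, and C5 is the alkene carbon that bears the cyclopropyl group. The stereocentre at C5 is gone, and the double bond at C1-C5 is drawn trans.

What about the cyclopropyl group? Its three-membered ring is drawn intact on both sides, so its bonds stay off our list. The two sulfur-oxygen double bonds are drawn on both sides as well. So one ring molecule gives two molecules, all in the same step. How high is the barrier of that step?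

Energies are electronic, at B3LYP-D3(BJ)/def2-SVP; the barrier is counted from the minimum at the reactant end of the path; each number in a solvent rests on single points at the gas-phase geometries and is set against the gas phase; 0.5 kcal/mol or less counts as about the same. For the loss of `O=[S:3]=O` from `O=[S:3]1(=O)[CH2:4][CH:2]=[CH:1][C@@H:5]1C1CC1`, the calculation gives a barrier of 17.2 kcal/mol in the gas phase. The conductor-like model raises the barrier by 0.7 kcal/mol in acetonitrile and raises it by 0.4 kcal/mol in toluene: the second counts as about the same as in the gas phase. SMD raises the barrier by 0.4 kcal/mol in acetonitrile and leaves it unchanged to the tenth of a kcal/mol in toluene: both count as about the same as in the gas phase. For each solvent the two continuum models, the conductor-like one and SMD, give barriers within 0.5 kcal/mol of each other. Charges are IAO charges. The labelled atoms are the five ring atoms as drawn, S3, C4, C2, C1 and C5: C4-S3 and C5-S3 break, C4-C2 and C1-C5 each rise to a double bond, and C2-C1 drops to a single bond. The labelled atoms bear 0.60 e less charge, whatever its sign, at the transition state than at the reactant end of the path. Take 100 steps computed alike whose labelled atoms bear over 0.10 e less charge, signs aside, at the transition state: acetonitrile in the conductor-like model lowers the barrier in 31 of them, leaves it about the same in 35 and raises it in 34; this step is among the 34 with the higher barrier; in SMD acetonitrile leaves this step's barrier about the same. B3LYP-D3(BJ)/def2-SVP puts this step's gas-phase barrier too low: on the same geometries ωB97M-V/def2-TZVP gives 30.5 kcal/mol.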